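`CC(C)[N:3]=[N+:8]=[N-:4].C/[CH:9]=[CH:7]\[N+](=O)[O-]>>CC(C)[N:3]1[N:8]=[N:4][C@H:7]([N+](=O)[O-])[C@@H:9]1C`

`C=C[N:3]=[N+:8]=[N-:4].C/[CH:9]=[CH:7]\[N+](=O)[O-]>>C=C[N:3]1[N:8]=[N:4][C@@H:7]([N+](=O)[O-])[C@H:9]1C`

Read from left to right, both reactions drawn here are of one class: each is a 1,3-dipolar cycloaddition of an azide to an alkene.

One change between the two drawings: the isopropyl member has an isopropyl group on N3 of the azide, and the vinyl member has a vinyl group there. Everything else is identical. The azide is a chain of three nitrogens: N3 holds the group, N8 is the middle atom with a formal positive charge, and N4 is the end atom with a formal negative charge. The alkene partner is the same molecule in both members, with a C9-C7 double bond, a methyl group on C9 and a nitro group on C7. In both reactions two bonds form, N3-C9 and N4-C7. No bond is drawn as breaking, and C9-C7 and N3-N8 each drop to a single bond. The varied group sits directly on N3, an atom that gains a bond. Its attached atom is a saturated carbon in the isopropyl member and a carbon of a carbon-carbon double bond in the vinyl member; that double bond is untouched as drawn. Each product is a five-membered ring made of N3, N8, N4, C7 and C9, with N8 and N4 joined by a double bond. The ring nitrogens carry no formal charge.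

No structure is optimised anew for the other kind of energy: geometries and harmonic frequencies are those of B3LYP-D3(BJ)/def2-SVP; which barrier is the lower is said only for gaps over 1.0 kcal/mol; the zero of both barriers is the separated molecules; all barriers here come from one level, B3LYP-D3(BJ)/def2-SVP, in the gas phase; a free energy here means 298.15 K and an ideal gas at 1 atm for every molecule; the free energy, unlike the electronic energy, counts that two separate molecules give up free motion to reach one saddle point.

The barriers in electronic energy are 11.1 kcal/mol for the isopropyl member and 12.8 kcal/mol for the vinyl member: the isopropyl member has the lower one, by 1.7 kcal/mol.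

The isopropyl member's barrier stands at 26.1 kcal/mol and the vinyl member's at 26.9 kcal/mol in free energy: 0.8 kcal/mol apart, and so too close to call.

The isopropyl member's barrier moves by +15.0 kcal/mol from electronic energy to free energy, the vinyl member's by +14.1 kcal/mol; taken as the vinyl member's barrier less the isopropyl member's, the gap is +1.7 kcal/mol in electronic energy and +0.8 kcal/mol in free energy, a move of 0.9 kcal/mol.

With 490 pairs of 505 reactions of this class counted, the sizes of the moves have these medians: 13.8 kcal/mol for a barrier, 0.5 kcal/mol for a gap; for eight of ten gaps the move is 1.0 kcal/mol or less; of the 278 pairs whose gap is called in electronic energy, the order is kept in free energy by 222, turned round by none and too close to call for 56; the count holds this pair too.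

For a further pair of this class, carry the gap over from electronic energy to free energy unchanged and allow 1.0 kcal/mol, which covers eight cases of ten; against a gap's 0.5 kcal/mol, a barrier's own median move is 13.8 kcal/mol: twice as much or more; these numbers leave aside how near the harmonic treatment comes to the truth.

The gap of this pair moves by 0.9 kcal/mol, which lies within the 1.0 kcal/mol of eight in ten; and the order that is called in electronic energy cannot be called in free energy.

How often such an estimate holds was counted on some computed cases of the class; for further cases it may hold less often.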